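`C[C:9]1=[C:7](c2ccncc2)[O:6][C:5](=[O:4])[C:1]1=[O:10]`

O6-C5 and C5-C1: are these the bonds you have to break, and what has to be made in their place? Read the reaction: `C[C:9]1=[C:7](c2ccncc2)[O:6][C:5](=[O:4])[C:1]1=[O:10]>>C[C:9]([C:7](c1ccncc1)=[O:6])=[C:1]=[O:10].[C-:5]#[O+:4]`. The step drawn here, read from left to right, is a loss of carbon monoxide from a furan-2,3-dione to an alpha-oxoketene.

What do you have on the left? `C[C:9]1=[C:7](c2ccncc2)[O:6][C:5](=[O:4])[C:1]1=[O:10]` is a five-membered ring of four carbons and one oxygen. O6 is bound to C5 and C7. C5 carries O4 outside the ring by a double bond, and C1 carries O10 in the same way. C1 is bound to C5 and C9, and C9 and C7 share the double bond of the ring. C9 bears a methyl group; C7 bears a pyridine ring, attached through the carbon opposite its nitrogen.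

And on the right? You have two molecules, the open-chain `C[C:9](=[C:1]=[O:10])[C:7](=[O:6])c1ccncc1` and carbon monoxide, `[C-:5]#[O+:4]`. Yes, O6-C5 and C5-C1 both break, and you make no bond between atoms that were apart. O6-C7 rises to a double bond, giving a ketone at C7. C9-C7 drops to a single bond. C1-C9 rises to a double bond, and C1 ends up bound to just two atoms, C9 and O10. What about C5 and O4? They leave as a pair, joined by a triple bond, with a formal negative charge on C5 and a formal positive charge on O4.

Only the level of the energy changes: the geometries are those of B3LYP-D3(BJ)/def2-SVP; electronic energies in the gas phase are used throughout; a reaction energy is the difference between the separate, relaxed molecules of the two sides. From B3LYP/def2-SVP to B3LYP-D3(BJ)/def2-SVP this step's reaction energy goes from 21.4 kcal/mol to 24.3 kcal/mol: the reaction energy shifts by +2.9 kcal/mol. Among the 350 steps counted for this class, the median shift is +3.0 kcal/mol and eight of ten fall between +2.6 kcal/mol and +3.2 kcal/mol; this step is among those counted and lies inside that span. Given a further step of the class, its reaction energy at B3LYP/def2-SVP plus 3.0 kcal/mol stands for the one at B3LYP-D3(BJ)/def2-SVP, usually to within 0.4 kcal/mol, as far as that span reaches from the median; that margin is on the change of level alone. Worked on this step, 21.4 kcal/mol plus 3.0 kcal/mol makes 24.4 kcal/mol, where B3LYP-D3(BJ)/def2-SVP gives 24.3 kcal/mol, 0.1 kcal/mol away, inside the margin.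

How often such an estimate holds was counted on some computed cases of the class; for further cases it may hold less often.

On the same geometries the more reliable ωB97M-V/def2-TZVP gives this step a reaction energy of +16.0 kcal/mol.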